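Which bonds have to be made and broken in `CC(C)C[Se:8]C.C[C:4](=[O:7])[O:6][OH:3]>>CC(C)C[Se@@:8](C)=[O:3].C[C:4]([OH:7])=[O:6]`, and what sits at the reacting atoms?

The step drawn here, read from left to right, is an oxidation of a selenide to the selenoxide by a peracid.

Se8-O3 and H3-O7 have to be made, and O3-H3 and O3-O6 have to be broken. On the left stands the selenide `C[Se:8]CC(C)C`, whose Se8 carries a methyl group and an isobutyl group and has no bond to oxygen. Beside it stands the peracid `C[C:4](=[O:7])[O:6][OH:3]`: C4 bears a methyl group, a double bond to O7 and a single bond to O6, and O6 is joined to O3, which bears H3. On the right stands the selenoxide `CC(C)C[Se@@:8](C)=[O:3]`, where Se8 carries O3 by a double bond beside its two carbon groups, and the drawing marks Se8 as a stereocentre. Se8 has two neighbours on the left and three on the right. The other product is acetic acid, `C[C:4](=[O:6])[OH:7]`, where C4 bears O6 by a double bond and O7 by a single bond, and O7 bears the former H3. O3 passes from O6 to Se8, and H3 passes from O3 to O7. C4-O7 drops to a single bond, and O6-C4 rises to a double bond. Of the three oxygens of the peracid, O3 ends at Se8, while O6 and O7 both stand on C4 in the acid.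

Electronic energies in the gas phase are used throughout; only the level of the energy changes: the geometries are those of B3LYP-D3(BJ)/def2-SVP; reaction energies are differences between the separate, relaxed molecules of the two sides. From B3LYP-D3(BJ)/def2-SVP to ωB97M-V/def2-TZVP this step's reaction energy goes from -24.4 kcal/mol to -30.1 kcal/mol: the reaction energy shifts by -5.7 kcal/mol. Within the class, over 36 counted steps, the shift has a median of -5.4 kcal/mol, eight of ten from -6.0 kcal/mol to -4.1 kcal/mol; this step, one of those counted, lies inside that span. Given a further step of the class, take 5.4 kcal/mol off the value at B3LYP-D3(BJ)/def2-SVP, and the result estimates its reaction energy at ωB97M-V/def2-TZVP, usually to within 1.3 kcal/mol (how far the span above reaches from its median); it is the shift's spread that the margin measures: how near either level comes to the true value is another matter. On this step: -24.4 kcal/mol less 5.4 kcal/mol gives -29.8 kcal/mol; the calculation at ωB97M-V/def2-TZVP has -30.1 kcal/mol, a gap of 0.3 kcal/mol, inside the margin.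

How often such an estimate holds was counted on some computed cases of the class; for further cases it may hold less often.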